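Notes to self, the groups at the reacting atoms, straight from the drawing: `CC[C@H:3]1[CH:9]=[C:2](C(F)(F)F)[O:6]1>>CC/[CH:3]=[CH:9]/[C:2](C(F)(F)F)=[O:6]`.

As drawn, from left to right, this step is a four-electron ring opening of a 2H-oxete.

The reactant is a four-membered ring of three carbons and one oxygen, and all four ring atoms carry labels: going round, C2, C9, C3, O6, with O6 joined back to C2. C2 bears the trifluoromethyl group. It has a double bond to C9 and a single bond to O6, so this ring carbon has an oxygen on it and three fluorines one carbon out. C9 bears one hydrogen and has no other group outside the ring. C3 is the one saturated ring carbon: it bears one hydrogen and an ethyl group, and it is the one stereocentre in the drawing. O6 has two carbon neighbours, C2 and C3, and no other group. So the ethyl group and the trifluoromethyl group stand on the two carbons that O6 links. No formal charges anywhere.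

Four bonds change, and all four are ring bonds. O6-C3 breaks, and that is the one bond lost outright. No pair of atoms becomes bonded that was unbonded in the reactant. The other three keep their atoms and change order: C2-C9 drops to a single bond, O6-C2 rises to a double bond, C9-C3 rises to a double bond.

The product is an open chain. New in it are a ketone carbonyl at C2, with the trifluoromethyl group on that carbon, and a trans carbon-carbon double bond C9-C3, with the ethyl group on C3. The stereocentre at C3 is gone.

Counted from the reactant at its lowest located minimum; in this class one molecule passes through the saddle point; all at B3LYP-D3(BJ)/def2-SVP in the gas phase, the geometries and harmonic frequencies too.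

The energy that vibrations keep at absolute zero, the zero-point energy, differs between starting point and saddle point: that difference is added.

In electronic energy 22.4 kcal/mol, with zero-point energy 20.4 kcal/mol: this reaction's correction comes to -2.0 kcal/mol.

Over 212 counted reactions of the class: a median of -1.8 kcal/mol, -2.0 kcal/mol to -1.3 kcal/mol for four in five.

What to try on a further reaction of the class: take off 1.8 kcal/mol, allow a margin of 0.5 kcal/mol; at least four cases in five stayed inside that.

What the median correction gives here, 20.6 kcal/mol, misses the computed 20.4 kcal/mol by 0.2 kcal/mol: inside the margin.

How often such an estimate holds was counted on some computed cases of the class; for further cases it may hold less often.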